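`COC(=O)C[C:4]1=[C:9](C(=O)OC)[C@H:7]2O[C@@H:1]1[CH:2]=[CH:3]2`

Take nothing on trust and start with what the drawing shows. C9 carries an ester group directly, while C4, its partner in the ring double bond, carries a methylene end that leads to a second ester group. C7 is bonded to C9, and C1 is bonded to C4. Each of these two bridgehead carbons bears one hydrogen and the bridging oxygen. C3 sits on C7 and C2 sits on C1, and a double bond joins C2 to C3. The reaction as drawn is `COC(=O)C[C:4]1=[C:9](C(=O)OC)[C@H:7]2O[C@@H:1]1[CH:2]=[CH:3]2>>COC(=O)C[C:4]#[C:9]C(=O)OC.o1[cH:7][cH:3][cH:2][cH:1]1`. The step drawn here, read from left to right, is a retro-Diels-Alder loss of an alkyne from a 7-oxanorbornadiene to a furan. C7-C9 and C1-C4 break, C4 and C9 leave in the alkyne, and the oxygen, C1, C2, C3 and C7 make up the furan ring.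

From these structures the forecaster reasoned that the two breaking bonds would differ. It expected the ester group on C9 to take up the character that develops there as C7-C9 lengthens. It thought that C4 would get no such help from its methylene-linked ester group. The forecaster concluded that C7-C9 would change earlier than C1-C4. It expected both bonds to go in a single sweep through one transition state, with no intermediate. The forecaster argued that losing two sigma bonds would demand energy at the saddle point, and that the growing furan ring would pay back part of the cost. It reasoned that the furan and the alkyne would be incomplete there, so the transition state should sit midway.

Now the calculation. Unless something else is named, an energy here is an electronic energy at B3LYP-D3(BJ)/def2-SVP in the gas phase, and a barrier is counted from the minimum at the reactant end of the path. For the bonds, by bond order is meant the Wiberg bond order in the IAO basis.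

Where do C7-C9 and C1-C4 stand at the near end of the stretch in which they change? At 4% of the stretch of the path in which the bonds change the electronic energy at B3LYP-D3(BJ)/def2-SVP in the gas phase is 15.7 kcal/mol above the minimum at the reactant end of the path, with C7-C9 at 1.68 Å (bond order 0.87), C1-C4 at 1.59 Å (0.92).

How high does the path climb to pull C7 from C9 and C1 from C4? The climb comes out as a 39.1 kcal/mol barrier in electronic energy above the minimum at the reactant end of the path at B3LYP-D3(BJ)/def2-SVP in the gas phase. Beside it stands a 44.8 kcal/mol barrier in electronic energy above the minimum at the reactant end of the path at ωB97M-V/def2-TZVP//B3LYP-D3(BJ)/def2-SVP in the gas phase. The blind forecast of 28.0 kcal/mol for the barrier in electronic energy above the minimum at the reactant end of the path at B3LYP-D3(BJ)/def2-SVP in the gas phase came out 11.1 kcal/mol too low.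

And where on the stretch is the top? The transition state lies at 52% of the stretch of the path in which the bonds change. The blind forecast that the transition state would be central does not hold: judged by how far the bond changes have come, the transition state is late.

Do C7-C9 and C1-C4 keep pace? C7-C9 reaches half of its change at 37% of the stretch of the path in which the bonds change, and C1-C4 reaches half of its change at 51% of that stretch. And at the top itself? At the transition state, C7-C9 is further along than C1-C4. On the sequence of the two bonds, the blind forecast that C7-C9 would change before C1-C4 along the path has the numbers leaning its way: they put C7-C9 ahead, though not by enough on every measure for a firm call.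

Does the path pause anywhere? The forecast that the path would run in one stage holds: the path runs in one stage.

What remains of C7-C9 and C1-C4 past the top? At 74% of the stretch of the path in which the bonds change the electronic energy at B3LYP-D3(BJ)/def2-SVP in the gas phase is 33.9 kcal/mol above the minimum at the reactant end of the path, with C7-C9 at 2.51 Å (bond order 0.11), C1-C4 at 2.31 Å (0.18). The point at 74% of that stretch is not the path's end: its energy stands 19.6 kcal/mol above the minimum at the product end of the path. The calculation gives a reaction energy in electronic energy between the minima at the two ends of the path at B3LYP-D3(BJ)/def2-SVP in the gas phase that comes to 14.3 kcal/mol.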